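Look with me at this reaction: `FC(F)[C:3]1=[CH:7][CH2:4]S[CH2:9]1>>FC(F)[c:3]1[cH:7][cH:4]s[cH:9]1.[H][H]`. As drawn, from left to right, this step is a loss of dihydrogen from a five-membered ring (a 1,4-elimination across the ring).

What was the forecaster's first thought on seeing these structures? The forecaster pictured one concerted event with a cyclic transition state. Before you follow that thought, read the ring off the drawing yourself. Five atoms make it up: C3, C7, C4, the sulfur and C9. C3 carries the difluoromethyl group and a double bond to C7. C4 and C9 flank the sulfur, H4 sits on C4 and H9 sits on C9. H4-C4 and C9-H9 break, and H4-H9 forms. Inside the ring, C4-C7 and C3-C9 each gain double-bond character, and C7-C3 drops to a single bond.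

How would you get from there to a barrier? The forecaster reasoned that the climb would be paid for in two strong bonds to carbon, which would have to break while H4-H9 formed. It thought that the two hydrogens would also have to approach each other across the ring. The forecaster argued that the sulfur should help a little. It reasoned that the sulfur should weaken the neighbouring bonds to carbon and should ease that approach. The difluoromethyl group on C3 was thought to be a weak withdrawer, too remote to change the picture by much. The forecaster judged that the barrier should come out somewhat below that of the all-carbon ring.

And the geometry at the saddle point? The forecaster expected H4-C4 to be clearly stretched. It expected H4-H9 to be longer than in free dihydrogen, yet close to formed. What about the look of the transition state? The forecaster reasoned that bond breaking and bond making should stand at a like stage there. It thought that the stabilisation of the new ring would come mostly past the saddle point. It concluded that the transition state would be central.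

Now you can put all of that beside the calculation. Here the level is ωB97M-V/def2-TZVP//B3LYP-D3(BJ)/def2-SVP in the gas phase, energies are told in electronic energy and a barrier is measured from the minimum at the reactant end of the path, save where something else is named.

How high is the climb, then? The calculation arrives at a barrier that comes to 64.2 kcal/mol in electronic energy above the minimum at the reactant end of the path at ωB97M-V/def2-TZVP//B3LYP-D3(BJ)/def2-SVP in the gas phase. The blind forecast of 42.0 kcal/mol for the barrier in electronic energy above the minimum at the reactant end of the path at ωB97M-V/def2-TZVP//B3LYP-D3(BJ)/def2-SVP in the gas phase turned out 22.2 kcal/mol too low. Beyond the saddle point comes a reaction energy of 15.9 kcal/mol in electronic energy between the minima at the two ends of the path at ωB97M-V/def2-TZVP//B3LYP-D3(BJ)/def2-SVP in the gas phase.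

Let us go to the geometry, and take the forming bond to begin with. The calculation sets H4-H9 measuring 1.03 Å at the transition state against H4-H9 measuring 0.76 Å at the product end of the path. The blind forecast of 1.02 Å for H4-H9 at the transition state turned out 0.01 Å too short, which counts as a hit.

What of the bonds that break? They start from H4-C4 measuring 1.10 Å at the reactant end of the path and C9-H9 measuring 1.10 Å. The saddle point shows H4-C4 measuring 1.55 Å at the transition state. The forecast of 1.40 Å for H4-C4 turned out 0.15 Å too short. The other breaking bond shows C9-H9 measuring 1.53 Å. H4-C4 at the transition state, 1.55 Å, and C9-H9, 1.53 Å, are about the same.

Lengths tell you only part of the story, so bring in the electrons as well. The charges are IAO charges and the bond orders are of Wiberg's kind, in the IAO basis, at B3LYP-D3(BJ)/def2-SVP. The three bonds that form and break show a bond order of 0.45 for H4-H9 at the transition state, a bond order of 0.44 for H4-C4 and a bond order of 0.45 for C9-H9. Inside the ring the computed structure has a bond order of 1.28 for C4-C7, a bond order of 1.24 for C3-C9 and a bond order of 1.58 for C7-C3.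

Where does the charge sit on the two departing hydrogens? They begin with a charge of 0.15 e on H4 at the reactant end of the path and a charge of 0.15 e on H9. They then carry a charge of 0.02 e on H4 at the transition state and a charge of 0.02 e on H9.

How does the path run? The path runs in one stage, and along the path H4-C4 and C9-H9 change together.

How far has each bond come at the top? H4-H9 has covered 45% of the way to its product bond order at the transition state. H4-C4 has covered 53% of the way to its product bond order, and C9-H9 has covered 52% of the way to its product bond order. H4-C4 and C9-H9 are about equally far along at the transition state. On average the three forming and breaking bonds stand at 50% of their change in bond order at the transition state. The blind forecast that the transition state would be central holds: this is a central transition state.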